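`CN(C)C(=O)[C@]1(C)C[C@H:7]2[C:1](=O)[O:4][C@@H:2]1[CH:8]=[CH:3]2>>O=[C:1]=[O:4].CN(C)C(=O)[C@]1(C)C[CH:7]=[CH:3][CH:8]=[CH:2]1`

`C[C@]1(c2ccc(F)cc2)C[C@@H:7]2[C:1](=O)[O:4][C@H:2]1[CH:8]=[CH:3]2>>O=[C:1]=[O:4].C[C@]1(c2ccc(F)cc2)C[CH:7]=[CH:3][CH:8]=[CH:2]1`

Taken from left to right as drawn, each of the two reactions is a retro-Diels-Alder loss of carbon dioxide from the bicyclic adduct of a 2-pyrone and an alkene.

The dimethylcarbamoyl member and the 4-fluorophenyl member share the same reacting atoms and the same changes of bonds. On the left-hand side of each stands one bicyclic molecule with bridgeheads C7 and C2. Three bridges of two atoms each join them: the lactone bridge of carbonyl carbon C1 and ring oxygen O4, the alkene bridge of C3 and C8, and a saturated bridge of a methylene carbon and a quaternary carbon. The methylene carbon is bonded to C7, the quaternary carbon to C2. On the right-hand side stand two molecules: carbon dioxide, which holds C1 and O4, and a six-membered carbocycle with two carbon-carbon double bonds. C7-C1 breaks, and C2-O4 breaks. C7-C3 rises to a double bond, C8-C2 rises to a double bond, and O4-C1 rises to a double bond, while C3-C8 drops to a single bond. The one changed group stands on the quaternary carbon: a dimethylcarbamoyl group in the dimethylcarbamoyl member, a 4-fluorophenyl group in the 4-fluorophenyl member. That carbon is itself none of the labelled atoms, and it is bonded directly to C2, so the group sits next to an atom whose bonds change. On the right-hand side the group stays on the same ring carbon, next to C2, and the methylene carbon lies between that carbon and C7.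

A reaction energy is, for both members, the difference between the separate, relaxed molecules of the two sides, left-hand side subtracted from right-hand side; structures are not part of the comparison: reactants and products are those optimised at B3LYP-D3(BJ)/def2-SVP for both levels; which member has the lower, that is the more negative, reaction energy is said only for differences above 1.0 kcal/mol; gas phase and electronic energy are common to the four reaction energies. The reaction energies at M06-2X/def2-TZVP are -1.9 kcal/mol (the dimethylcarbamoyl member) and -4.3 kcal/mol (the 4-fluorophenyl member); the two differ by 2.4 kcal/mol, with the 4-fluorophenyl member the lower. Taken at ωB97M-V/def2-TZVP, the reaction energy is -0.5 kcal/mol in the dimethylcarbamoyl member's case and -2.8 kcal/mol in the 4-fluorophenyl member's; the 4-fluorophenyl member's reaction energy is the lower of the two, by 2.3 kcal/mol. The difference, the 4-fluorophenyl member's reaction energy less the dimethylcarbamoyl member's, is itself a reaction energy: that of a formal exchange, the 4-fluorophenyl member's reaction run forwards and the dimethylcarbamoyl member's run backwards. Putting ωB97M-V/def2-TZVP in place of M06-2X/def2-TZVP shifts the dimethylcarbamoyl member's reaction energy by +1.4 kcal/mol and the 4-fluorophenyl member's by +1.5 kcal/mol; with its sign, the difference is -2.4 kcal/mol before and -2.3 kcal/mol after the change, 0.1 kcal/mol apart. The count for this class covers 115 pairs built from 117 reactions: this change of level shifts a reaction energy by 1.5 kcal/mol and the difference within a pair by 0.2 kcal/mol, median sizes; in eight pairs out of ten the difference changes by at most 0.4 kcal/mol; a lower member is named at M06-2X/def2-TZVP in 62 pairs; at ωB97M-V/def2-TZVP that member stays lower in 58, gives way in none, and the call is too close in 4; this pair was itself counted for the class. If a further pair from the class is to be judged, carry the difference at M06-2X/def2-TZVP over unchanged; eight times out of ten the difference at ωB97M-V/def2-TZVP lies within 0.4 kcal/mol of that; the ranking is kept in 58 of 62 ranked pairs; single reaction energies are shifted at least twice as much, 1.5 kcal/mol against 0.2 kcal/mol in the median; the accuracy of either level is not what these counts test. This pair's own difference changes by 0.1 kcal/mol between the two settings, within the rule's 0.4 kcal/mol; the 4-fluorophenyl member stays the lower member, at M06-2X/def2-TZVP and at ωB97M-V/def2-TZVP.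

How often such an estimate holds was counted on some computed cases of the class; for further cases it may hold less often.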